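`CC(C)(C)[CH:6]=[C:3]=O.CC(F)=[C:4]=[O:8]`

A tert-butyl group and one hydrogen sit on C6 of the ketene `CC(C)(C)[CH:6]=[C:3]=O`, and C6 is double-bonded to C3, the central carbon of that ketene. In the other ketene, `CC(F)=[C:4]=[O:8]`, a fluorine and a methyl group sit on the carbon next to C4, and C4 is double-bonded to O8. The product side holds one molecule, `C/C(F)=[C:4]1/[C@H:6](C(C)(C)C)[C:3](=O)[O:8]1`.

As drawn, from left to right, this step is a [2+2] cycloaddition of two ketenes to a 4-alkylidene beta-lactone (the diketene type).

Which bonds are new on the product side? Two bonds form. C6-C4 is a new bond, and it joins the carbon bearing the tert-butyl group to the central carbon of the other ketene. C3-O8 is a new bond as well, and it joins the central carbon of the first-named ketene to the oxygen of the other.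

Which bonds are gone? The drawing shows no atom parting from its neighbour. C6-C3 drops to a single bond, and C4-O8 drops to a single bond.

What does the product molecule hold that neither ketene holds? It has one four-membered ring, and each ketene gives two of its atoms to that ring. C3 is the carbonyl carbon of the lactone, and O8 is its ring oxygen. C6 is a stereocentre, drawn as one configuration. Outside the ring, the carbon with the fluorine and the methyl group is drawn with a fixed geometry about its double bond to C4.

The geometries, the harmonic frequencies and the energies all come from one level, B3LYP-D3(BJ)/def2-SVP in the gas phase; a reaction energy here is the product side's energy less the reactant side's, taken between the separate, relaxed molecules of the two sides; the class is one in which two molecules become one; 298.15 K, every species an ideal gas at 1 atm. This step has an electronic reaction energy of -46.1 kcal/mol; in free energy it stands at -27.8 kcal/mol: a correction of +18.3 kcal/mol. Two molecules end as one, so free motion has turned into vibration: the entropy term alone comes to +15.1 kcal/mol; beside the entropy term stands +3.2 kcal/mol of zero-point energy and thermal enthalpy. Whatever the class, over 22,021 computed steps in which two molecules become one, the largest with 28 non-hydrogen atoms, the correction has a median of +18.1 kcal/mol, and four in five lie between +16.1 kcal/mol and +19.7 kcal/mol; a step of an unknown class can go by this: add 18.1 kcal/mol to its electronic reaction energy, give or take 2.0 kcal/mol. The margin is too narrow for some kinds of joining, though, whose correction is only about 15 kcal/mol. Within the class, over 134 counted steps, the correction has its median at +17.4 kcal/mol; +16.9 kcal/mol to +18.1 kcal/mol holds four of five; this step's own correction lies over that range. On a further step of the class the estimate of the reaction energy in free energy is its electronic reaction energy plus 17.4 kcal/mol, give or take 0.7 kcal/mol, as far as that range reaches from the median; neither margin says how accurate a reaction energy is at this level: each measures the spread of the correction. For this step the count of molecules alone leads to -28.0 kcal/mol, the calculation to -27.8 kcal/mol: a gap of 0.2 kcal/mol, inside the count's margin of 2.0 kcal/mol. By the class's rule the estimate is -46.1 kcal/mol plus 17.4 kcal/mol, or -28.7 kcal/mol: a gap of 0.9 kcal/mol to the computed -27.8 kcal/mol, outside that rule's margin of 0.7 kcal/mol; here the coarser rule comes nearer.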